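The forecaster could see the two drawn structures, the list of bonds that change, and the method and medium that were to be used. It saw no energy, no distance and no bond order from the calculation. What it had in front of it was `CC(C)=[CH:3][CH2:5][C:9](N)=[O:7]>>CC(C)=[CH:3][O:7][C:9](N)=[CH2:5]`.

Read off the drawing, the starting material `CC(C)=[CH:3][CH2:5][C:9](N)=[O:7]` is a primary amide whose carbonyl carbon C9 carries the methylene carbon C5. C5 is in turn attached to C3, the alkene carbon next to the dimethyl-substituted end of the double bond. In the product `[CH2:5]=[C:9](N)[O:7][CH:3]=C(C)C` that alkene carbon sits on the oxygen O7. C3-C5 breaks and C3-O7 forms. C9-O7 drops to a single bond and C9-C5 rises to a double bond. The four atoms C3, C5, C9 and O7 make up the ring of reacting atoms at the transition state.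

The forecaster reasoned that a migrating carbon which is part of a double bond should find no good orbital route for such a shift. It pictured C3 as bound partly to both ends at once with poor overlap, so a very large barrier was expected. The forecaster thought that the neighbouring alkene and the amino group on C9 would let charge separate somewhat between the migrating group and the amide part, and that this would take something off the barrier. The forecaster judged that the product gives up the amide and its carbonyl double bond for weaker bonding, so the reaction should cost energy. The forecaster inferred that the transition state would therefore be late, with C3-C5 expected to be well stretched and C3-O7 expected to be already fairly short.

Now to what the computed saddle point looks like. It is a proper one, with a single imaginary frequency of 830i cm-1, and the path runs in one stage. The new bond to oxygen comes out with a C3-O7 distance of 1.74 Å at the transition state, to be set against a C3-O7 distance of 1.37 Å at the product end of the path. On that bond, the blind forecast of 2.00 Å for C3-O7 at the transition state is 0.26 Å longer than the calculated value. The departing carbon-carbon bond starts from a C3-C5 distance of 1.50 Å at the reactant end of the path. At the top of the path the optimised structure has a C3-C5 distance of 2.04 Å at the transition state. The forecast of 2.15 Å for C3-C5 is 0.11 Å longer than the calculated value and counts as a hit.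

Distances are one way to ask how far the shift has gone; bond orders are another. A word on terms: by bond order is meant the Wiberg bond order in the IAO basis, by charge the IAO charge, at B3LYP-D3(BJ)/def2-SVP. The migrating carbon is tied to both partners, with a C3-O7 bond order of 0.54 at the transition state and a C3-C5 bond order of 0.51. Counted as progress, C3-O7 stands at 53% of its change in bond order, and C3-C5 stands at 50% of its change in bond order. The amide backbone is caught between its two drawn forms, with a C9-C5 bond order of 1.19 and a C9-O7 bond order of 1.34. For the pair of bonds to C3, the two forming and breaking bonds have made 52% of their change in bond order on average. Regarding where the saddle point sits along the path, the blind forecast that the transition state would be late does not hold: this is a central transition state.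

That leaves the energies. For all of them, the level is ωB97M-V/def2-TZVP//B3LYP-D3(BJ)/def2-SVP in the gas phase and the energies are given in electronic energy, unless something else is named; a barrier is counted from the minimum at the reactant end of the path. The step from amide to product has a reaction energy in electronic energy between the minima at the two ends of the path at ωB97M-V/def2-TZVP//B3LYP-D3(BJ)/def2-SVP in the gas phase that comes to 29.4 kcal/mol. Two other methods on the same geometries were tried for the climb. One yields a barrier of 86.2 kcal/mol in electronic energy above the minimum at the reactant end of the path at B3LYP-D3(BJ)/def2-SVP in the gas phase. The other yields a barrier of 88.5 kcal/mol in electronic energy above the minimum at the reactant end of the path at M06-2X/def2-TZVP//B3LYP-D3(BJ)/def2-SVP in the gas phase. The reference method ends at a barrier of 87.8 kcal/mol in electronic energy above the minimum at the reactant end of the path at ωB97M-V/def2-TZVP//B3LYP-D3(BJ)/def2-SVP in the gas phase. Against this number, the blind forecast of 62.0 kcal/mol for the barrier in electronic energy above the minimum at the reactant end of the path at ωB97M-V/def2-TZVP//B3LYP-D3(BJ)/def2-SVP in the gas phase lies 25.8 kcal/mol under the calculated value.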